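The forecaster could see the structures and the bonds that change, along with the level and the medium. It could see no number of the calculation.

The reaction as drawn is `[H]/N=[C:6](/C)[CH:3]=C.CCC(C)[OH:2]>>[H]/N=[C:6](/C)[O:2]C(C)CC.C=[CH2:3]`. Partner A is `CCC(C)[OH:2]`, which bears O2 and H2, and partner B is `[H]/N=[C:6](/C)[CH:3]=C`, which bears C3 and C6. In partner A, O2 carries H2 and is bonded to a carbon that bears a methyl and an ethyl group. In partner B, C6 bears a methyl group and a doubly bonded nitrogen, and it is joined to C3, the inner carbon of a vinyl group. Two bonds form, H2-C3 and O2-C6, and two bonds break, O2-H2 and C6-C3. The carbon-nitrogen double bond at C6 stands on both sides of the drawing. The reacting atoms O2, H2, C3 and C6 make a ring of four atoms at the transition state.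

How high is the barrier? The forecaster reasoned that a ring of only four atoms would force the changing bonds into an awkward geometry. It reasoned that a carbon-carbon bond would be among the hardest to sever in one concerted event. The forecaster expected the imine nitrogen to make C6 somewhat easier for O2 to attack. It expected the vinyl group to keep some conjugation at C3 as the carbon-carbon bond loosened. It reasoned that this help would stay slight beside the two costs. The forecaster concluded that those costs would fix the barrier.

How long are the bonds that break? The forecaster expected C6-C3 to be clearly stretched at the transition state. It pictured H2 about midway in its transfer from O2 to C3.

What does the transition state look like? The forecaster reasoned that the costly breaking of C6-C3 would have to come far along before the new bonds could compensate. It concluded that the transition state would lie late on the path.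

Now the calculation. How many stages does the path have? The path has a single stage.

Energies come next. Energies are given in electronic energy at ωB97M-V/def2-TZVP//B3LYP-D3(BJ)/def2-SVP in the gas phase, unless something else is named, and a barrier is counted from the complex of the two partners. The calculation gives a 5.3 kcal/mol reaction energy in electronic energy between the minima at the two ends of the path at ωB97M-V/def2-TZVP//B3LYP-D3(BJ)/def2-SVP in the gas phase.

Two figures describe the climb to the saddle point. One is a 75.0 kcal/mol barrier in electronic energy above the separated molecules at B3LYP-D3(BJ)/def2-SVP in the gas phase. The other is an 87.2 kcal/mol barrier in electronic energy above the complex of the two partners at ωB97M-V/def2-TZVP//B3LYP-D3(BJ)/def2-SVP in the gas phase. The blind forecast of 58.0 kcal/mol for the barrier in electronic energy above the complex of the two partners at ωB97M-V/def2-TZVP//B3LYP-D3(BJ)/def2-SVP in the gas phase was 29.2 kcal/mol too low.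

What does the saddle point cost the two partners? The electronic distortion energy of partner B at B3LYP-D3(BJ)/def2-SVP in the gas phase, 57.1 kcal/mol, is larger than that of partner A, 43.0 kcal/mol. Set against this is an electronic interaction energy of -25.0 kcal/mol between the two distorted partners at the transition state at B3LYP-D3(BJ)/def2-SVP in the gas phase.

Which pairing of frontier orbitals lies closer? The gap from the HOMO of partner A to the LUMO of partner B at B3LYP-D3(BJ)/def2-SVP, 5.9 eV, is smaller than the gap from the HOMO of partner B to the LUMO of partner A at B3LYP-D3(BJ)/def2-SVP, 8.4 eV.

The geometry comes next, beginning with the hydroxyl bond. The optimised structure has O2-H2 at 0.97 Å at the reactant end of the path and O2-H2 at 1.27 Å at the transition state. The forecast of 1.35 Å for O2-H2 was 0.08 Å too long, which counts as a hit.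

The carbon-carbon bond that breaks shows C6-C3 at 1.48 Å at the reactant end of the path and C6-C3 at 1.98 Å at the transition state. The forecast of 2.10 Å for C6-C3 was 0.12 Å too long, which counts as a hit.

The new bond to hydrogen has H2-C3 at 1.31 Å and H2-C3 at 1.09 Å at the product end of the path. The new carbon-oxygen bond has O2-C6 at 1.90 Å at the transition state and O2-C6 at 1.36 Å at the product end of the path.

By bond order is meant the Wiberg bond order in the IAO basis, by charge the IAO charge, at B3LYP-D3(BJ)/def2-SVP. The bond order of H2-C3 at the transition state, 0.46, and that of O2-C6, 0.41, are about the same. The bond order of C6-C3 at the transition state, 0.43, is larger than that of O2-H2, 0.36.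

For the forming bonds, H2-C3 has covered 48% of the way to its product bond order at the transition state, and O2-C6 has covered 39% of the way to its product bond order. For the breaking bonds, O2-H2 has covered 58% of the way to its product bond order, and C6-C3 has covered 59% of the way to its product bond order. At the transition state, C6-C3 and O2-H2 are about equally far along, and at the transition state, C6-C3 is further along than O2-C6. On average the four forming and breaking bonds stand at 51% of their change in bond order at the transition state, and the calculation gives a synchronicity of 0.90 at the transition state. The blind forecast that the transition state would be late does not hold: this is a central transition state.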